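Bonds to make and break in `CO/[CH:5]=[CH:3]/[CH2:8][SiH2:7]C>>CO[C@H:5]([CH:3]=[CH2:8])[SiH2:7]C`: Si7-C5 forms and Si7-C8 breaks, which carries the silicon from one end of the three-carbon chain C8, C3, C5 to the other. The reactant is an allylsilane: C8 is a methylene carbon joined to Si7 and C3, and C3, with its one hydrogen, is double-bonded to C5. Note that Si7 carries one methyl group and two hydrogens besides C8. C5, at the other end of the double bond, carries one hydrogen and a methoxy group, which makes the reactant an enol ether as well. Along the chain, C3-C5 drops to a single bond and C8-C3 rises to a double bond. In the product, C5 is a stereocentre that bears the silicon beside its methoxy group, and C8 is now the methylene end of a vinyl group.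

We have computed 51 reactions of this reaction's class ourselves and counted them into a card (a summary in numbers, counted over reactions of one class); as drawn, each of them is a 1,3-silyl shift of an allylsilane; all of them start from an allylsilane with an (E) group at position 3 and one methyl group and two hydrogens on silicon. Electronic energies throughout, at ωB97M-V/def2-TZVP//B3LYP-D3(BJ)/def2-SVP in the gas phase; barriers are measured from the minimum at the reactant end of the path. 47.5 kcal/mol is the card's median barrier, and 43.3 kcal/mol to 50.6 kcal/mol holds eight of ten of its barriers. As an estimate for a member left out, the median of the others has a mean absolute error of 2.5 kcal/mol; for 53% of the members it lies within two kcal/mol. This reaction's own estimate, made without it, is 47.4 kcal/mol. Computed for this reaction itself, the barrier is 56.4 kcal/mol. Held against the range that eight in ten of the card's barriers fill, this barrier lies over its upper end. The estimate came out 9.0 kcal/mol too low, a miss larger than the card's mean error of 2.5 kcal/mol. At the saddle point, the card has Si7-C5 between 2.32 Å and 2.39 Å in eight of ten reactions and estimates 2.36 Å; calculated: 2.31 Å; the card has Si7-C8 between 2.34 Å and 2.46 Å in eight of ten reactions and estimates 2.42 Å; calculated: 2.37 Å.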